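The step as drawn is `O=C1CC[N+:8](=[CH2:5])[N-:1]1.C/[N:4]=[CH:3]/CC(F)(F)F>>C[N:4]1[N:1]2C(=O)CC[N:8]2[CH2:5][C@H:3]1CC(F)(F)F`. Start with the dipole partner, `[CH2:5]=[N+:8]1CCC(=O)[N-:1]1`. N1 carries the negative charge and sits next to the ring carbonyl carbon. N8 carries the positive charge and holds C5, a bare methylene end, by a double bond. N1 and N8 are bonded to each other inside a five-membered ring that also contains two methylene groups and the carbonyl carbon. The other partner is `C/[N:4]=[CH:3]/CC(F)(F)F`. Its C3 is double-bonded to N4, N4 carries a methyl group, and C3 carries one hydrogen and a methylene group that ends in the trifluoromethyl group.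

Two bonds must form: C5-C3 and N1-N4. C5-N8 drops to a single bond. C3-N4 drops to a single bond as well. The step drawn here, read from left to right, is a 1,3-dipolar cycloaddition of an azomethine imine to an imine. This way round is one of two ways in which these two partners could add; calculation alone does not settle which way such partners take in an experiment. The saddle point in the calculation is the exo one, with the methyl group on N4, the partner imine's nitrogen, pointing away from the dipole's middle atom, N8.

How high is that saddle point? From which starting point is its height counted, and what happens to the height when the method changes? Energies are given in electronic energy at ωB97M-V/def2-TZVP//B3LYP-D3(BJ)/def2-SVP in the gas phase and a barrier is counted from the separated molecules, unless something else is named. On that count the step needs a barrier of 18.2 kcal/mol at ωB97M-V/def2-TZVP//B3LYP-D3(BJ)/def2-SVP in the gas phase, in electronic energy, above the separated molecules.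

The two partners also form a complex, and that minimum is a starting point of its own. From there the same saddle point shows a barrier of 26.3 kcal/mol at ωB97M-V/def2-TZVP//B3LYP-D3(BJ)/def2-SVP in the gas phase, in electronic energy, above the complex of the two partners. How far apart do the two zeros lie? Counted from the complex of the two partners the barrier in electronic energy at B3LYP-D3(BJ)/def2-SVP in the gas phase is 11.2 kcal/mol higher than counted from the separated molecules. Keep basis-set superposition in mind: with a double-zeta basis, partners that sit close use each other's basis functions, so the complex and the saddle point both come out a few kcal/mol too low relative to the separated molecules.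

Now keep the structures and change the method. What does each method make of this saddle point? One set of structures, the saddle point and the minima on both sides as optimised at B3LYP-D3(BJ)/def2-SVP, gives a barrier in electronic energy above the separated molecules in the gas phase of 11.2 kcal/mol at B3LYP-D3(BJ)/def2-SVP, 16.1 kcal/mol at M06-2X/6-311+G(d,p), 16.0 kcal/mol at PBE0-D3(BJ)/def2-TZVP, 12.4 kcal/mol at ωB97X-D/def2-SVP and 18.2 kcal/mol at ωB97M-V/def2-TZVP. Method by method, with B3LYP-D3(BJ)/def2-SVP as the reference, M06-2X/6-311+G(d,p)//B3LYP-D3(BJ)/def2-SVP gives a barrier, counted from the separated molecules, that is 4.9 kcal/mol higher, in electronic energy in the gas phase. Next, with B3LYP-D3(BJ)/def2-SVP as the reference, PBE0-D3(BJ)/def2-TZVP//B3LYP-D3(BJ)/def2-SVP gives a barrier, counted from the separated molecules, that is 4.8 kcal/mol higher, in electronic energy in the gas phase. And with B3LYP-D3(BJ)/def2-SVP as the reference, ωB97X-D/def2-SVP//B3LYP-D3(BJ)/def2-SVP gives a barrier, counted from the separated molecules, that is 1.2 kcal/mol higher, in electronic energy in the gas phase.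

Where does the step lead? The path ends at the product `C[N:4]1[C@H:3](CC(F)(F)F)[CH2:5][N:8]2CCC(=O)[N:1]21`, with its two five-membered rings sharing N1 and N8. The step has a -9.1 kcal/mol reaction energy at ωB97M-V/def2-TZVP//B3LYP-D3(BJ)/def2-SVP in the gas phase, in electronic energy, between the minima at the two ends of the path. The same path has a -5.0 kcal/mol reaction energy at B3LYP-D3(BJ)/def2-SVP in the gas phase, in electronic energy, between the minima at the two ends of the path.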